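Begin with what stays the same on both sides of the step: every bond, every ring, every label. The molecule you draw at the start is the molecule you draw at the end, and only the orientation of its parts changes between them. Here is compound P: `CCc1o[n:5][c:9](-[c:6]2[c:2]([Cl:1])ccc[c:7]2[Cl:8])[c:4]1[CH2:3]Oc1ccc([C@]2(C#N)C[C@@H]2c2ccc(C(=O)O)cc2)c(Cl)c1`. Here is compound Q: `O=[C:18](c1ccccn1)[c:11]1co[n:16][c:12]1-[c:15]1[c:13]([Cl:17])ccc[c:14]1[Cl:10]`. Look first at what the moving parts share. In each drawing a bond links a carbon of an isoxazole ring to a carbon of a benzene ring, and that benzene ring holds chlorine on both flanks of the bond. On the isoxazole side, the flanking atoms are a ring nitrogen and a ring carbon that holds a substituent. What differs at the axis? Only that substituent. In compound P it begins with a carbon holding an ether oxygen, which leads on to a chlorinated benzene ring, then a cyclopropane ring with a nitrile and a benzoic acid beyond it. In compound Q it is a ketone carbon bonded to a pyridine ring. Each shows a rotation around the bond that joins two aromatic rings, through the flat form. Where do the figures come from? The source of the energies and coordinates is OrbMol v2 (a neural network potential).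

Take compound P first, and start with the atoms that flank its axis. Around C6-C9 of compound P, C4 bears a methylene carbon, N5 is bare, C7 bears a chlorine and C2 bears a chlorine. Those atoms set which neighbours meet during the turn. Going through the plane brings C7 of compound P past N5 and C2 past C4. What does that passage cost? Barriers count from the starting minimum, in gas-phase electronic energy. The computation returns a barrier of 25.9 kcal/mol for compound P. A single starting conformer stands behind each barrier. And where does the step end? The end of compound P lies at 0.0 kcal/mol against the start, which counts as level. Now look at the shape of the crossing. The twist of one ring against the other of compound P reads 13° at the top of the barrier, against about 65° in the starting form and about 65° in the final form. The dihedral angle C7-C6-C9-C4 of compound P measures -169° at the top of the barrier. Follow each edge in turn. Where C7 of compound P passes N5, Cl8···N5 closes to 2.72 Å at the top of the barrier. At the top of the barrier, where C2 of compound P meets C4, Cl1···H3 is down to 2.29 Å. The bond and the angle at the axis respond as well. C6-C9 of compound P goes from 1.48 Å in the starting form to 1.51 Å at the top of the barrier and to 1.48 Å in the final form. The angle C6-C9-C4 of compound P goes from 127° in the starting form to 139° at the top of the barrier and to 127° in the final form.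

Turn to compound Q and read its flanks the same way. Next to the axis of compound Q, N16 is bare, C11 bears an acyl carbon, C13 bears a chlorine and C14 bears a chlorine. Notice that the pairing has its own order here. At the top of the barrier C11 of compound Q faces C13 and N16 faces C14. The crossing takes it over a saddle point 20.8 kcal/mol above the start for compound Q. Where does it finish? The end minus the start of compound Q is 0.5 kcal/mol, too little to call one the lower. How far do the rings turn? The twist of one ring against the other of compound Q moves from about 90° through 9° at the top of the barrier to about 65°. The torsion C11-C12-C15-C14 of compound Q measures 171° at the top of the barrier. Again take the edges separately. On the edge where C11 of compound Q faces C13, the closest contact at the top of the barrier is C18···Cl17 at 2.77 Å. On the edge where N16 of compound Q faces C14, the closest contact at the top of the barrier is N16···Cl10 at 2.75 Å. The axis itself supplies the remaining figures. C12-C15 of compound Q is 1.48 Å in the starting form, 1.50 Å at the top of the barrier and 1.48 Å in the final form. The angle C11-C12-C15 of compound Q is 129° in the starting form, 135° at the top of the barrier and 129° in the final form. Does anything else move? The group joined through C18-C11 of compound Q turns as well.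

What reference do these figures copy? The potential was fitted to ωB97M-V/def2-TZVPD. How many routes were followed? One way over the top was computed in each molecule, and others may exist. Now set the molecules side by side. Compound P has the higher barrier, 5.1 kcal/mol above that of compound Q. What does that gap say about the axis? These are different molecules, so a gap in barrier need not come from the axis alone.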